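The groups at the reacting atoms can be read from the step as drawn, `C[C:6]([CH3:9])=[C:8](C)[CH-:10][N+:2]#[C:4]c1ccccc1F>>C[C:6](=[CH2:9])/[C:8](C)=[CH:10]\[N:2]=[CH:4]\c1ccccc1F`. The step drawn here, read from left to right, is a [1,6] shift of hydrogen from a methyl group, cis to the dipole on the far carbon of the vinyl group, to the nitrile carbon of a C-vinyl nitrile ylide, giving a 2-azatriene. The methyl carbon C9, which carries H9 and two further hydrogens, is bonded to C6, and C6 also bears another methyl group. C6 is double-bonded to C8, which bears a methyl group of its own and is bonded to C10. C10 carries one hydrogen and the formal negative charge, and it is joined to N2, which carries the formal positive charge. N2 is triple-bonded to C4. The reactant shows C4 with no hydrogen; its other neighbour is an ortho-fluorophenyl ring, with the fluorine on the ring carbon next to the one bonded to C4. The six atoms C9, C6, C8, C10, N2 and C4 make an open chain, and H9 has to pass from one end of that chain to the other: H9-C9 breaks and H9-C4 forms. Along the chain, C9-C6 rises to a double bond, C6-C8 drops to a single bond and C8-C10 rises to a double bond. The product `[CH2:9]=[C:6](C)/[C:8](C)=[CH:10]\[N:2]=[CH:4]\c1ccccc1F` is an uncharged molecule whose new features are a methylene end at C9 and, at C4, the hydrogen H9 beside the aryl ring and a double bond to N2. The geometries come from B3LYP-D3(BJ)/def2-SVP; the barriers, electronic energies in the gas phase, count from the reactant at its lowest located minimum. From M06-2X/def2-TZVP to ωB97M-V/def2-TZVP this step's barrier goes from 15.8 kcal/mol to 14.8 kcal/mol: by -1.0 kcal/mol. In its class the 166 steps computed alike have a median move of -1.0 kcal/mol; eight of ten are found in the span from -1.5 kcal/mol to -0.7 kcal/mol: this step lies inside that span. The barrier at ωB97M-V/def2-TZVP of a next step computed alike is estimated by its barrier at M06-2X/def2-TZVP with the class's median added, give or take 0.5 kcal/mol: for eight of ten or more of the counted steps the allowance was enough. Left as it stands, this step's 15.8 kcal/mol at M06-2X/def2-TZVP lies 1.0 kcal/mol from its barrier at ωB97M-V/def2-TZVP; the sum comes to 14.8 kcal/mol with the median, 0.0 kcal/mol away: within the allowance. This step belongs to the 166 steps counted.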